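Which of the drawn bond changes runs ahead at the transition state of `C[N@+:9](c1ccc(C#N)cc1)([CH2:1][C:3]#[CH:2])[O-:8]>>C[N:9](c1ccc(C#N)cc1)[O:8][CH:2]=[C:3]=[CH2:1]`?

The step drawn here, read from left to right, is a [2,3] shift of propargylamine N-oxides to O-allenyl hydroxylamines.

In the reactant, N9 bears a formal positive charge and four groups: a methyl group, a benzene ring with a cyano group para to nitrogen, O8 with a formal negative charge, and the propargyl chain through C1. That chain runs from the methylene carbon C1 through C3 to the terminal alkyne carbon C2. In the product, O8 stands on C2, and C2, C3 and C1 make up an allene. Thus C2-O8 forms and C1-N9 breaks. C3-C1 rises to a double bond, and the triple bond C2-C3 becomes a double bond.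

Does C1-N9 loosen first, or does O8 reach C2 first? Throughout, bond orders are Wiberg bond orders in the IAO basis and charges are IAO charges, at B3LYP-D3(BJ)/def2-SVP. The end points of the two bonds are a C1-N9 distance of 1.54 Å at the reactant end of the path and a C2-O8 distance of 1.39 Å at the product end of the path. The optimised saddle point has 2.70 Å for C2-O8 and 2.04 Å for C1-N9 at the transition state. C2-O8 has covered 10% of the way to its product bond order, while C1-N9 has covered 50% of the way to its product bond order. At the transition state, C1-N9 is further along than C2-O8. Between these two bonds, the chain shows a C3-C1 bond order of 1.28 at the transition state and a C2-C3 bond order of 2.67.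

Where does this point lie between reactant and product? On average the two forming and breaking bonds stand at 30% of their change in bond order, and the saddle point is early.

Which atoms exchange charge on the way there? O8 carries -0.68 e on O8 at the reactant end of the path and -0.50 e on O8 at the transition state. C1 carries -0.16 e on C1 at the reactant end of the path and -0.28 e on C1 at the transition state.

How high is the climb, and where does the step end? The level is ωB97M-V/def2-TZVP//B3LYP-D3(BJ)/def2-SVP in the gas phase, the energies are given in electronic energy and a barrier is counted from the minimum at the reactant end of the path, unless something else is named. The calculation gives a barrier that comes to 20.4 kcal/mol above the minimum at the reactant end of the path, in electronic energy at ωB97M-V/def2-TZVP//B3LYP-D3(BJ)/def2-SVP in the gas phase. Computed for the whole step, the balance is a reaction energy of -20.6 kcal/mol between the minima at the two ends of the path, in electronic energy at ωB97M-V/def2-TZVP//B3LYP-D3(BJ)/def2-SVP in the gas phase.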